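`COC(=O)[C:2](C#N)=[N+:4]=[N-:3].O=C(C(F)(F)F)[CH:1]=[CH2:7]`

The diazo carbon C2 of `COC(=O)[C:2](C#N)=[N+:4]=[N-:3]` carries an ester group and a cyano group, and it is bonded to N4, which is bonded to the terminal nitrogen N3. In `[CH2:7]=[CH:1]C(=O)C(F)(F)F` the alkene carbon C1 carries a trifluoroacetyl group, and C7 is a bare methylene end. The step as drawn is `COC(=O)[C:2](C#N)=[N+:4]=[N-:3].O=C(C(F)(F)F)[CH:1]=[CH2:7]>>COC(=O)[C@@:2]1(C#N)[N:4]=[N:3][C@H:1](C(=O)C(F)(F)F)[CH2:7]1`. As drawn, from left to right, this step is a 1,3-dipolar cycloaddition of a diazo compound to an alkene. The bonds C2-C7 and N3-C1 form, C2-N4 drops to a single bond, and C7-C1 drops to a single bond. The atoms C2, N4, N3, C1 and C7 make up the five-membered ring of `COC(=O)[C@]1(C#N)C[C@@H](C(=O)C(F)(F)F)N=N1`.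

The forecaster reasoned that the ester and cyano groups on C2 would pull electron density out of the dipole. It judged the pairing with an alkene bearing the trifluoroacetyl group to be electronically mismatched. It expected a barrier higher than for a typical diazo ester adding to an electron-poor alkene. The terminal alkene should help, but the poor donor capacity of the dipole should hold the barrier up. The forecaster reasoned that exchanging the carbon-carbon pi bond and the carbon-nitrogen pi character of the diazo group for two new single bonds would release energy. It also expected the diazo group to give up stabilization on losing its dipolar character. It assumed that the groups on C2 and C1 would add little penalty.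

For all that comes next, the level is ωB97M-V/def2-TZVP//B3LYP-D3(BJ)/def2-SVP in the gas phase, the energies are given in electronic energy and a barrier is counted from the separated molecules, unless something else is named. The step has a barrier that comes to 17.2 kcal/mol above the separated molecules, in electronic energy at ωB97M-V/def2-TZVP//B3LYP-D3(BJ)/def2-SVP in the gas phase. Concerning this saddle point, the blind forecast of 17.0 kcal/mol for the barrier in electronic energy above the separated molecules at ωB97M-V/def2-TZVP//B3LYP-D3(BJ)/def2-SVP in the gas phase came out 0.2 kcal/mol too low, which counts as a hit. Zero-point energy enters next, with a barrier that comes to 18.1 kcal/mol above the separated molecules, in electronic energy with zero-point energy at ωB97M-V/def2-TZVP//B3LYP-D3(BJ)/def2-SVP in the gas phase. Enthalpy then gives a barrier that comes to 17.7 kcal/mol above the separated molecules, in enthalpy at ωB97M-V/def2-TZVP//B3LYP-D3(BJ)/def2-SVP in the gas phase. The free energy of activation is the free energy of the saddle point minus that of the starting point. The calculation has a barrier that comes to 30.8 kcal/mol above the separated molecules, in free energy (harmonic, 1 atm) at ωB97M-V/def2-TZVP//B3LYP-D3(BJ)/def2-SVP in the gas phase. Treating the low modes after Grimme gives a barrier that comes to 32.3 kcal/mol above the separated molecules, in free energy (low modes after Grimme, 1 atm) at ωB97M-V/def2-TZVP//B3LYP-D3(BJ)/def2-SVP in the gas phase. Turning to the other standard state, the harmonic treatment has a barrier that comes to 28.9 kcal/mol above the separated molecules, in free energy (harmonic, 1 M) at ωB97M-V/def2-TZVP//B3LYP-D3(BJ)/def2-SVP in the gas phase. The treatment of low modes after Grimme then arrives at a barrier that comes to 30.4 kcal/mol above the separated molecules, in free energy (low modes after Grimme, 1 M) at ωB97M-V/def2-TZVP//B3LYP-D3(BJ)/def2-SVP in the gas phase.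

The count can also begin at the complex that the two molecules form, which gives a barrier that comes to 23.3 kcal/mol above the complex of the two partners, in electronic energy at ωB97M-V/def2-TZVP//B3LYP-D3(BJ)/def2-SVP in the gas phase. The same starting point in free energy brings a barrier that comes to 25.0 kcal/mol above the complex of the two partners, in free energy (low modes after Grimme, 1 M) at ωB97M-V/def2-TZVP//B3LYP-D3(BJ)/def2-SVP in the gas phase. Counted from the complex of the two partners the barrier in electronic energy at B3LYP-D3(BJ)/def2-SVP in the gas phase is 9.5 kcal/mol higher than counted from the separated molecules. Keep basis-set superposition in mind: with a double-zeta basis, partners that sit close use each other's basis functions, so the complex and the saddle point both come out a few kcal/mol too low relative to the separated molecules.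

The step ends with a -16.7 kcal/mol reaction energy between the minima at the two ends of the path, in electronic energy at ωB97M-V/def2-TZVP//B3LYP-D3(BJ)/def2-SVP in the gas phase. The smaller basis gives a -8.0 kcal/mol reaction energy between the minima at the two ends of the path, in electronic energy at B3LYP-D3(BJ)/def2-SVP in the gas phase. The step also has a -24.9 kcal/mol reaction energy between the separate, relaxed molecules of the two sides, in electronic energy at ωB97M-V/def2-TZVP//B3LYP-D3(BJ)/def2-SVP in the gas phase. The blind forecast of -28.0 kcal/mol for the reaction energy in electronic energy between the separate, relaxed molecules of the two sides at ωB97M-V/def2-TZVP//B3LYP-D3(BJ)/def2-SVP in the gas phase came out 3.1 kcal/mol too low.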